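`CC(=O)[N-:7]/[N+:8](C)=[N:1]/C.CC[C:4]#[CH:5]`

Five atoms make up the ring in which the bonds change: N1, N8 and N7 of the azimine chain, and C4 and C5 of the alkyne. The reaction as drawn is `CC(=O)[N-:7]/[N+:8](C)=[N:1]/C.CC[C:4]#[CH:5]>>CC[C:4]1=[CH:5][N:1](C)[N:8](C)[N:7]1C(C)=O`. As drawn, from left to right, this step is a 1,3-dipolar cycloaddition of an azimine to an alkyne.

The left-hand partner, `C/[N:1]=[N+:8](\C)[N-:7]C(C)=O`, is a chain of three nitrogen atoms. N8 in the middle carries a methyl group and the formal positive charge. N7 at one end carries the acetyl group and the formal negative charge. N1 at the other end carries a methyl group and is double-bonded to N8. In the alkyne, `[CH:5]#[C:4]CC`, C5 bears the terminal hydrogen and C4 bears the ethyl group.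

Two bonds form: N1-C5 joins the methyl-bearing end of the chain to the terminal carbon, and N7-C4 joins the acetyl-bearing end to the ethyl-bearing carbon. N1-N8 drops to a single bond. C5-C4 is a triple bond in the alkyne and a double bond in the ring as drawn. The product, `CCC1=CN(C)N(C)N1C(C)=O`, is a neutral five-membered ring, and the formal charges of the chain are gone from its drawing. The drawing leaves open what energy the way between these two ends takes, and where on that way the highest point stands.

What follows is electronic energy at B3LYP-D3(BJ)/def2-SVP in the gas phase wherever nothing else is named, with each barrier counted from the complex of the two partners. Bond orders are Wiberg bond orders in the IAO basis and charges are IAO charges.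

The atoms to watch are N1 facing C5 and N7 facing C4: in the calculation, 4% into the stretch of the path in which the bonds change, the electronic energy at B3LYP-D3(BJ)/def2-SVP in the gas phase stands at 6.3 kcal/mol above the complex of the two partners; N1-C5 is 2.49 Å long (bond order 0.08), N7-C4 is 2.69 Å long (0.05).

Where does the transition state lie? The transition state comes at 38% of the stretch of the path in which the bonds change.

How high is that point? In the calculation the path crosses a barrier in electronic energy above the complex of the two partners at B3LYP-D3(BJ)/def2-SVP in the gas phase that comes to 13.5 kcal/mol; beside it stands a barrier in electronic energy above the complex of the two partners at ωB97M-V/def2-TZVP//B3LYP-D3(BJ)/def2-SVP in the gas phase that comes to 17.3 kcal/mol.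

How far have the two forming bonds come at the transition state? The two forming bonds have made 29% of their change in bond order at the transition state, on average: by that measure (under 40% early, over 60% late) it is early; where it lies on the way, in per cent of the stretch, is another measure.

Along the path the bonds change in one stage.

The bonds to read once more are N1-C5 and N7-C4: 51% into the stretch of the path in which the bonds change, the electronic energy at B3LYP-D3(BJ)/def2-SVP in the gas phase stands at 10.6 kcal/mol above the complex of the two partners; N1-C5 is 1.91 Å long (bond order 0.58), N7-C4 is 2.16 Å long (0.40).

The point at 51% of that stretch is not the path's end: its energy stands 62.2 kcal/mol above the minimum at the product end of the path. The step has a -51.6 kcal/mol reaction energy in electronic energy between the minima at the two ends of the path at B3LYP-D3(BJ)/def2-SVP in the gas phase.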